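Seeing `CCOC[C:4]#[CH:2].C[BH:9]C>>CCOC/[CH:4]=[CH:2]/[B:9](C)C`, the eye goes straight to the atoms that exchange bonds. C2-B9 forms and C4-H9 forms, while B9-H9 breaks. C2-C4 drops to a double bond. As drawn, from left to right, this step is a hydroboration of an alkyne by a free monomeric borane, boron and hydrogen adding to one side over four centres. Partner A is `[CH:2]#[C:4]COCC`, which bears C2 and C4, and partner B is `C[BH:9]C`, which bears H9 and B9. C4 carries the ethoxymethyl group and C2 carries one hydrogen. B9 carries two methyl groups besides H9.

The forecaster pictured a start from a complex of the two molecules with the empty p orbital on boron interacting with the pi cloud of the alkyne. It reasoned that boron would be strongly electron deficient and that the alkyne would be electron rich. From this the forecaster concluded that the new carbon-boron contact should already be fairly short at the transition state. The forecaster expected the boron-hydrogen bond to be stretched only moderately at that point. It argued that two strong sigma bonds would replace a pi bond and a boron-hydrogen bond. It concluded that the step should be strongly exothermic, that the transition state should come early, and that the barrier from the complex should be low. Then the forecaster guessed a value for the barrier and a value for each of the two lengths.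

How long is the new contact at the transition state? The optimised structure has C2-B9 measuring 1.82 Å at the transition state, and the forecast of 1.80 Å for C2-B9 is 0.02 Å shorter than the calculated value and counts as a hit. What of the bond that breaks? The computed path starts from B9-H9 measuring 1.22 Å at the reactant end of the path. The geometry of the saddle point then has B9-H9 measuring 1.24 Å at the transition state, and the forecast of 1.32 Å for B9-H9 is 0.08 Å longer than the calculated value and counts as a hit. Where does the migrating hydrogen stand with respect to C4? The calculation gives C4-H9 measuring 1.94 Å, against C4-H9 measuring 1.10 Å at the product end of the path. The carbon-boron bond ends with C2-B9 measuring 1.56 Å.

Lengths are one measure, and electron sharing between the atoms is another. The charges are IAO charges and the bond orders are of Wiberg's kind, in the IAO basis. The three bonds that form or break show a bond order of 0.50 for C2-B9 at the transition state, a bond order of 0.08 for C4-H9 and a bond order of 0.80 for B9-H9. The bond between the two alkyne carbons shows a bond order of 2.35 for C2-C4. How far has each bond come? C2-B9 stands at 46% of its change in bond order, and C4-H9 stands at 9% of its change in bond order. In the same way, B9-H9 stands at 17% of its change in bond order. C2-B9 is further along than C4-H9 at the transition state, and C2-B9 is further along than B9-H9 at the transition state. Along the path C2-B9 changes before C4-H9. On average the three forming and breaking bonds stand at 24% of their change in bond order at the transition state. On the place of the saddle point along the path: the blind forecast that the transition state would be early holds: this is an early transition state. The path has a single stage.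

What do the atoms carry on the way there? For boron the calculation pairs B9 with a charge of 0.21 e at the reactant end of the path with B9 with a charge of 0.02 e at the transition state. The terminal carbon pairs C2 with a charge of -0.21 e at the reactant end of the path with C2 with a charge of -0.15 e at the transition state. The internal carbon pairs C4 with a charge of -0.03 e at the reactant end of the path with C4 with a charge of 0.08 e at the transition state. Between the two molecules, partner A has given up 0.25 e of charge at the transition state, and partner B has taken up 0.25 e of charge at the transition state.

The remaining questions concern energy. Barriers are counted from the complex of the two partners; unless something else is named they are given in electronic energy, in the gas phase, at B3LYP-D3(BJ)/def2-SVP. Which pair of frontier orbitals lies closer? The separate partners offer the HOMO of partner A at -7.2 eV and the LUMO of partner B at -0.7 eV. The gap from the HOMO of partner A to the LUMO of partner B, 6.5 eV, is smaller than the gap from the HOMO of partner B to the LUMO of partner A, 9.0 eV.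

What does it cost to bring each molecule into shape for the saddle point? Partner A needs 5.9 kcal/mol of electronic energy to distort partner A into its transition-state shape at B3LYP-D3(BJ)/def2-SVP in the gas phase. Partner B needs 17.4 kcal/mol of electronic energy to distort partner B into its transition-state shape at B3LYP-D3(BJ)/def2-SVP in the gas phase. The distorted pair meets with an electronic interaction energy of -23.0 kcal/mol between the two distorted partners at the transition state at B3LYP-D3(BJ)/def2-SVP in the gas phase. Over the whole step the calculation gives a reaction energy of -49.5 kcal/mol in electronic energy between the minima at the two ends of the path at B3LYP-D3(BJ)/def2-SVP in the gas phase. How high is the pass itself? The step has a barrier in electronic energy above the complex of the two partners at B3LYP-D3(BJ)/def2-SVP in the gas phase that comes to 5.2 kcal/mol. The blind forecast of 7.0 kcal/mol for the barrier in electronic energy above the complex of the two partners at B3LYP-D3(BJ)/def2-SVP in the gas phase lies 1.8 kcal/mol over the calculated value and counts as a hit.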